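The forecaster could see the two drawn structures, the list of bonds that change, the level and the medium; no energy, no length and no bond order of the calculation was at hand. The step is `CC1(C)C[CH:3]([OH:5])[C-:4]=[O+:1]1>>CC1(C)C[CH:3]=[C:4]([OH:5])[O:1]1`. In the reactant `CC1(C)C[CH:3]([OH:5])[C-:4]=[O+:1]1` a five-membered ring holds O1, the carbon with two methyl groups, a methylene group, C3 and C4. C3 bears a hydrogen and the hydroxyl oxygen O5, while C4 is drawn with a negative formal charge and a double bond to the positively charged O1. In the product `CC1(C)C[CH:3]=[C:4]([OH:5])[O:1]1` the hydroxyl group stands on C4, and no formal charges are drawn. Between the two pictures C4-O5 forms and C3-O5 breaks, and the reacting atoms C3, C4 and O5 form a ring of three atoms at the saddle point.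

The forecaster reasoned that C4 is a divalent, carbene-like carbon with an empty orbital that a lone pair of O1 partly fills. It reasoned that the hydroxyl group shifts to the neighbouring carbon through a bridged arrangement of three atoms. An O5 lone pair was expected to reach into the empty orbital at C4 while the bond from O5 to C3 stretched. The forecaster thought that migration with the help of a lone pair should make the bridge fairly symmetric. The conversion of a divalent carbon into a trigonal one should release much energy, so the forecaster argued that the transition state should not be late. Against an early one, the forecaster argued that a full bond to oxygen would have to be loosened, and its guess for the position was central. For the lengths, the breaking bond was expected to be somewhat shorter than the forming one. For the barrier, the forecaster reasoned that donation from O1 should make C4 a weaker acceptor than a bare carbene carbon, and it expected a moderate height on that ground.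

The geometry of the saddle point comes next, where the calculation gives 1.72 Å for C4-O5 and 1.93 Å for C3-O5 at the transition state. For what follows, by bond order is meant the Wiberg bond order in the IAO basis, by charge the IAO charge, at B3LYP-D3(BJ)/def2-SVP on the data set's geometries. At the bridging oxygen the calculation gives a bond order of 0.66 for C4-O5 at the transition state and a bond order of 0.44 for C3-O5. On how far each has come: C4-O5 has made 59% of its change in bond order, and C3-O5 has made 62% of its change in bond order. The two ring bonds at C4 show a bond order of 1.13 for C4-O1 and a bond order of 1.33 for C4-C3. The migrating oxygen carries a charge of -0.48 e on O5.

The question of height needs a convention: the level is B3LYP-D3/TZVP in the gas phase and the energies are given in electronic energy, unless something else is named; a barrier is counted from the reactant as the data set optimised it on its own. The saddle point and the energies, at B3LYP-D3/TZVP, come from the RGD1 data set, which assigned the saddle point to this reaction with a trained classifier and reports no path followed from it at a DFT level; ours, on the data set's geometries, are the bond orders and charges, at B3LYP-D3(BJ)/def2-SVP. The calculation gives a 48.5 kcal/mol barrier in electronic energy at B3LYP-D3/TZVP in the gas phase (above the reactant as the data set optimised it on its own). Between the two sides it gives a -44.5 kcal/mol reaction energy in electronic energy at B3LYP-D3/TZVP in the gas phase (between the molecules of the two sides, each as the data set optimised it on its own). For the way back it gives a reverse barrier of 93.0 kcal/mol in electronic energy at B3LYP-D3/TZVP in the gas phase (above the product as the data set optimised it on its own).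

On the forming bond: the blind forecast of 1.92 Å for C4-O5 at the transition state was 0.20 Å too long. On the breaking bond: the forecast of 1.82 Å for C3-O5 was 0.11 Å too short, which counts as a hit. On the position of the saddle point: the blind forecast that the transition state would be central does not hold: the transition state is late. On the height: the blind forecast of 24.0 kcal/mol for the barrier in electronic energy at B3LYP-D3/TZVP in the gas phase (above the reactant as the data set optimised it on its own) was 24.5 kcal/mol too low.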